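Here is today's step, drawn with its labels: `CC(C)/[CH:3]=[S+:7]/[O-:5].C[C:1]#[C:9]c1ccoc1>>CC(C)[C@H:3]1[S:7][O:5][C:9](c2ccoc2)=[C:1]1C`. The forecaster reasoned that the sulfine would act as a three-atom dipole and that the alkyne would supply the other two atoms of the ring. As drawn, from left to right, this step is a 1,3-dipolar cycloaddition of a sulfine (a thiocarbonyl oxide) to an alkyne. Partner A is `CC(C)/[CH:3]=[S+:7]/[O-:5]`, which bears C3, O5 and S7, and partner B is `C[C:1]#[C:9]c1ccoc1`, which bears C1 and C9.

What can you read straight off the drawing? In partner A, C3 carries an isopropyl group and is double-bonded to S7, and S7 carries O5, with the formal plus on sulfur and the formal minus on oxygen. In partner B, C1 carries a methyl group, C9 carries a furan ring, and a triple bond joins the two. Which bonds change? Two bonds form, C3-C1 and O5-C9. C3-S7 drops to a single bond, and C1-C9 drops to a double bond. Count around the product ring and you find five atoms: C3, S7, O5, C9 and C1.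

Now, what would somebody expect who has only this drawing? The forecaster reasoned that C3 would be the nucleophilic end of the dipole, a premise that is probably mistaken, as in a sulfine that end is usually the oxygen. On that premise, it reasoned that the negative charge on oxygen would be relayed through sulfur to that carbon. The forecaster argued that the attack of C3 on C1 would build positive character on C9 and that the furan ring could spread it, but this is mistaken on its own terms, as attack by a nucleophile would build negative character on C9. From the forecaster's argument, the forming carbon-carbon distance should be noticeably shorter than the forming carbon-oxygen distance.

And the height of the barrier? The forecaster judged that no withdrawing group would activate the alkyne. It reasoned that the isopropyl group should raise the occupied orbital of the dipole and help the nucleophilic side. In the forecaster's view, the entropy lost as two molecules come together would add to the free energy. The forecaster concluded that the barrier would rest on the match of the frontier orbitals and on that entropy cost.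

And the look of the transition state? The forecaster pictured the ring as only partly closed and the alkyne as only partly bent, and it concluded that the transition state would sit midway between reactants and product.

So much for the drawing; now to the calculation. For everything below, energies are given in free energy (harmonic, 1 M) at ωB97M-V/def2-TZVP//B3LYP-D3(BJ)/def2-SVP in the gas phase, unless something else is named, and a barrier is counted from the separated molecules. How high is the climb? The two molecules face a 37.4 kcal/mol barrier in free energy (harmonic, 1 M) above the separated molecules at ωB97M-V/def2-TZVP//B3LYP-D3(BJ)/def2-SVP in the gas phase. The blind forecast of 28.0 kcal/mol for the barrier in free energy (harmonic, 1 M) above the separated molecules at ωB97M-V/def2-TZVP//B3LYP-D3(BJ)/def2-SVP in the gas phase came out 9.4 kcal/mol too low.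

What about the far end of the step? The balance between the two sides stands at a reaction energy of -33.6 kcal/mol in free energy (harmonic, 1 M) between the separate, relaxed molecules of the two sides at ωB97M-V/def2-TZVP//B3LYP-D3(BJ)/def2-SVP in the gas phase.

Where do the frontier orbitals lie? The calculation places the HOMO of partner A at -6.7 eV at B3LYP-D3(BJ)/def2-SVP and the LUMO of partner A at -1.9 eV at B3LYP-D3(BJ)/def2-SVP. Beside them stand the HOMO of partner B at -6.1 eV at B3LYP-D3(BJ)/def2-SVP and the LUMO of partner B at -0.3 eV at B3LYP-D3(BJ)/def2-SVP. The gap from the HOMO of partner A to the LUMO of partner B at B3LYP-D3(BJ)/def2-SVP, 6.4 eV, is larger than the gap from the HOMO of partner B to the LUMO of partner A at B3LYP-D3(BJ)/def2-SVP, 4.1 eV.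

Turn now to the two new bonds. The optimised structure of the saddle point has C3-C1 at 2.21 Å at the transition state. The forecast of 2.20 Å for C3-C1 came out 0.01 Å too short, which counts as a hit. The other forming bond stands with O5-C9 at 2.24 Å. The forecast of 2.45 Å for O5-C9 came out 0.21 Å too long. Where do these two bonds end up? The product has C3-C1 at 1.52 Å at the product end of the path and O5-C9 at 1.37 Å.

Lengths give you one measure, and bond orders and charges give you another. The charges are IAO charges and the bond orders are of Wiberg's kind, in the IAO basis, at B3LYP-D3(BJ)/def2-SVP. The two forming bonds carry a bond order of 0.35 for C3-C1 at the transition state and a bond order of 0.25 for O5-C9. The other three bonds whose computed order changes carry a bond order of 1.33 for C3-S7, a bond order of 2.36 for C1-C9 and a bond order of 1.16 for S7-O5, though the last of these is drawn as a single bond on both sides. How much charge has moved? Partner B has given up 0.05 e of charge at the transition state, and partner A has taken up 0.05 e of charge at the transition state.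

How far along are the new bonds? C3-C1 has covered 35% of the way to its product bond order at the transition state, and O5-C9 has covered 24% of the way to its product bond order. The two forming bonds have made 30% of their change in bond order on average. The blind forecast that the transition state would be central does not hold: this is an early transition state.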